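How high is the barrier of this step, and how far does the number differ from one level of theory to another?

Take the bonds that change, labelled in the reaction as drawn: `O=[c:5]1[o:9][n:2][c:7](-[c:1]2ccc(-c3ccco3)cc2)[o:8]1>>O=[C:5]=[O:9].c1coc(-c2cc[c:1]([N:2]=[C:7]=[O:8])cc2)c1`. C1-N2 forms, while C1-C7, N2-O9 and C5-O8 break. So one bond forms and three break. Read the left side slowly. The five-membered ring runs C5, O9, N2, C7, O8 and back to C5. C5 carries an oxygen outside the ring, and C7 carries a benzene ring through C1, with a furan ring on the carbon opposite C1. On the right side, C1 is bonded to N2, so the benzene ring has moved its point of attachment from C7 to N2. C5 leaves with O9 and its outer oxygen as `O=[C:5]=[O:9]`, and O9-C5 rises to a double bond. C7 stays with N2 and O8 in `[O:8]=[C:7]=[N:2][c:1]1ccc(-c2ccco2)cc1`, and C7-O8 rises to a double bond.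

As drawn, from left to right, this step is a loss of carbon dioxide from a dioxazolone to an isocyanate (the Lossen type).

Two questions are open. How high above the reactant does the saddle point lie? And how far does that height differ from level to level?

The saddle point and the minima on both sides were optimised at B3LYP-D3(BJ)/def2-SVP in gas phase, the geometry's own level, and every other level here is a single point on those structures. Energies are given in electronic energy at B3LYP-D3(BJ)/def2-SVP in the gas phase, unless something else is named, and a barrier is counted from the reactant at its lowest located minimum. In the calculation, the climb to the saddle point comes out as a barrier of 41.8 kcal/mol in electronic energy above the reactant at its lowest located minimum at B3LYP-D3(BJ)/def2-SVP in the gas phase. The step as a whole has a reaction energy of -40.3 kcal/mol in electronic energy between the separate, relaxed molecules of the two sides at B3LYP-D3(BJ)/def2-SVP in the gas phase.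

Now change one thing at a time, beginning with the basis set. B3LYP-D3(BJ)/def2-TZVP keeps the functional of the optimisation and takes another basis set. It yields a barrier of 37.4 kcal/mol in electronic energy above the reactant at its lowest located minimum at B3LYP-D3(BJ)/def2-TZVP//B3LYP-D3(BJ)/def2-SVP in the gas phase. In electronic energy in the gas phase, the change from B3LYP-D3(BJ)/def2-SVP to B3LYP-D3(BJ)/def2-TZVP//B3LYP-D3(BJ)/def2-SVP lowers the barrier, counted from the reactant at its lowest located minimum, by 4.4 kcal/mol. For the two sides of the step, the calculation gives a reaction energy of -44.0 kcal/mol in electronic energy between the separate, relaxed molecules of the two sides at B3LYP-D3(BJ)/def2-TZVP//B3LYP-D3(BJ)/def2-SVP in the gas phase.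

Then the functional. ωB97X-D/def2-SVP keeps the basis set of the optimisation and takes another functional. The saddle point now stands at a barrier of 49.5 kcal/mol in electronic energy above the reactant at its lowest located minimum at ωB97X-D/def2-SVP//B3LYP-D3(BJ)/def2-SVP in the gas phase. In electronic energy in the gas phase, the change from B3LYP-D3(BJ)/def2-SVP to ωB97X-D/def2-SVP//B3LYP-D3(BJ)/def2-SVP raises the barrier, counted from the reactant at its lowest located minimum, by 7.7 kcal/mol. The two sides of the step are separated by a reaction energy of -39.4 kcal/mol in electronic energy between the separate, relaxed molecules of the two sides at ωB97X-D/def2-SVP//B3LYP-D3(BJ)/def2-SVP in the gas phase.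

The remaining level changes both functional and basis set. Its climb to the saddle point is a barrier of 52.7 kcal/mol in electronic energy above the reactant at its lowest located minimum at M06-2X/6-31G(d)//B3LYP-D3(BJ)/def2-SVP in the gas phase. For the two sides of the step, it yields a reaction energy of -31.7 kcal/mol in electronic energy between the separate, relaxed molecules of the two sides at M06-2X/6-31G(d)//B3LYP-D3(BJ)/def2-SVP in the gas phase. In electronic energy in the gas phase, the change from B3LYP-D3(BJ)/def2-SVP to M06-2X/6-31G(d)//B3LYP-D3(BJ)/def2-SVP raises the barrier, counted from the reactant at its lowest located minimum, by 10.9 kcal/mol. Outside that comparison, ωB97M-V/def2-TZVP, which benchmarks usually find more accurate, gives this step a barrier of 45.2 kcal/mol and a reaction energy of -37.5 kcal/mol on the same geometries.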